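Notes to self on a hydrogen shift inside a small nitrogen ring. The reactant is `C[C@@]1(CC#N)CN1`, and with the reacting atoms labelled it is `C[C@]1(CC#N)[NH:1][CH2:5]1`. Reading the drawing: a three-membered ring made of one nitrogen and two carbons. One ring carbon is quaternary and carries a methyl group and a cyanomethyl arm. The other ring carbon is C5, and H5 sits on it. N1 is the ring nitrogen, bonded directly to C5, and it has one hydrogen of its own at the start.

The product is `C[C@]1(CC#N)[NH2+:1][CH-:5]1`. The ring skeleton is drawn unchanged, and the side chains are untouched. What differs is where H5 sits and where the formal charges are: N1 now holds two hydrogens and is drawn with a positive charge, C5 keeps one hydrogen and is drawn with a negative charge. So the bookkeeping is short. N1-H5 forms. C5-H5 breaks. H5 moves between two atoms that are themselves bonded, so the reacting atoms N1, C5 and H5 form a ring of three atoms at the transition state.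

How high is the barrier for this, and what can be said about it from related reactions alone? For that I need a class to lean on. What do the members share?

What makes these reactions one class: N1-H5 forms, and C5-H5 breaks; one reactant molecule; the data set of Grambow, Pattanaik and Green, computed anew at B3LYP-D3(BJ)/def2-SVP. Nothing else is shared by rule. The numbers of the class are counted over 52 of the reactions of this class from the data set of Grambow, Pattanaik and Green that we have computed anew, drawn by lot, each with a path of our own that joins its two ends.

Convention for the energies in these notes: what follows is electronic energy at ωB97M-V/def2-TZVP on geometries from B3LYP-D3(BJ)/def2-SVP in the gas phase wherever nothing else is named, with each barrier counted from the minimum at the reactant end of the path.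

Over that sample the card has a median barrier of the class of 69.9 kcal/mol in electronic energy above the minimum at the reactant end of the path. That median is the anchor; it is not this reaction's barrier. The upper end of the spread is marked by a 90th-percentile barrier of the class of 83.9 kcal/mol. On the reaction-energy side the card lists a median reaction energy of the class of 50.1 kcal/mol in electronic energy.

Now the card applied to my case: the class card's estimate of 70.0 kcal/mol for the barrier in electronic energy above the minimum at the reactant end of the path at ωB97M-V/def2-TZVP//B3LYP-D3(BJ)/def2-SVP in the gas phase, made without this reaction, came out 3.0 kcal/mol too high. How trustworthy is this kind of estimate across the sample? The leave-one-out test gives a mean absolute error of 6.9 kcal/mol for the card's own estimate of the barrier in electronic energy (the median of the other members), each member left out in turn. Also worth writing down: for 13% of the members the left-out estimate lies within two kcal/mol of the calculated barrier.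

Then the numbers belonging to this reaction itself. The path computed for it has a barrier of 67.0 kcal/mol in electronic energy above the minimum at the reactant end of the path at ωB97M-V/def2-TZVP//B3LYP-D3(BJ)/def2-SVP in the gas phase. Going on to the charge-separated product, the calculation finds a reaction energy of 52.7 kcal/mol in electronic energy between the minima at the two ends of the path at ωB97M-V/def2-TZVP//B3LYP-D3(BJ)/def2-SVP in the gas phase. As to where the saddle point lies along the path, this is a central transition state.

Lengths to finish. At the short end of the sample stand a 10th-percentile N1-H5 length of 1.15 Å at the transition states of the class and a 10th-percentile C5-H5 length of 1.35 Å. For the forming bond, the class card's estimate of 1.18 Å for N1-H5 at the transition state, made without this reaction, came out exactly right. For the breaking bond, the class card's estimate of 1.39 Å for C5-H5 at the transition state, made without this reaction, came out 0.01 Å too short. The optimised saddle point of this reaction has 1.18 Å for N1-H5 and 1.40 Å for C5-H5 at the transition state.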